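The bonds to make in `[Cl:2][C:8][Cl:4].O=[N+]([O-])c1cccc([C:6]#[C:3]c2ccccc2)c1>>O=[N+]([O-])c1cccc([C:6]2=[C:3](c3ccccc3)[C@@:8]2([Cl:2])[Cl:4])c1` are C8-C6 and C8-C3. The bond to weaken is C6-C3, which drops to a double bond, and no bond breaks outright as drawn.

Read the left side the way you read a reaction scheme. One partner is a single carbon, C8, carrying two chlorines, Cl2 and Cl4, and nothing else: dichlorocarbene. The other partner is a diaryl alkyne. C6 carries a benzene ring with a nitro group meta to the alkyne, and C3 carries a plain phenyl ring. Neither alkyne carbon carries a hydrogen, so no proton has to move anywhere.

Now count bonds at C8: two on the left as drawn, four on the right. C6 and C3 each keep their aryl group and each other, and each picks up C8 as a new neighbour. Both chlorines stay on C8 and the nitro group stays as it is, so nothing leaves. The product is a cyclopropene: C8, C6 and C3 close a three-membered ring, with the double bond between C6 and C3 and both chlorines on C8. This is a plain addition of one carbon across a triple bond: two partners in, one product out, and no by-product to deal with.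

How high is the climb to that ring?

Each number in a solvent rests on single points at the gas-phase geometries, in electronic energy at B3LYP-D3(BJ)/def2-SVP, and is set against the gas phase; the barrier is counted from the complex of the two partners; up to 0.5 kcal/mol counts as about the same. The calculation gives this step a barrier of 1.2 kcal/mol in the gas phase. In the conductor-like model acetonitrile raises the barrier by 0.7 kcal/mol and toluene raises it by 0.4 kcal/mol: the second counts as about the same as in the gas phase. In SMD acetonitrile raises the barrier by 0.1 kcal/mol and toluene lowers it by 0.3 kcal/mol: both count as about the same as in the gas phase. Between the conductor-like model and SMD the barrier differs most for toluene: by 0.7 kcal/mol, SMD's being the lower. By charge is meant the IAO charge. As drawn, C8 is the carbon bearing Cl2 and Cl4, C6 is the alkyne carbon on the nitro-bearing ring and C3 is the alkyne carbon on the phenyl ring; C8-C6 and C8-C3 form, and C6-C3 drops to a double bond. At the transition state the labelled atoms bear about as much charge, signs aside, as at the reactant end of the path. In every 100 steps computed alike whose labelled atoms bear about as much charge, signs aside, at the transition state, acetonitrile in the conductor-like model lowers the barrier in 46, raises it in 18 and leaves it about the same in 36: this step belongs to the 18 with the higher barrier; in SMD acetonitrile leaves this step's barrier about the same.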